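Let us put the step on the board before we say anything about it: `O=[CH:4][CH2:6][CH:7]1CC1>>C1C[C:7]1=[CH2:6].O=[CH2:4]`.

The forecaster thought at once of the size of the cyclic array: H7, C7, C6 and C4 would make a ring of only four atoms. It reasoned that a hydrogen transfer through the oxygen would be off the table. The forecaster judged such a tight array to be strongly disfavoured. The hydrogen would have to bridge two carbons at short range, and the breaking bond would be only partly stretched.

Let us read the drawing ourselves for a moment. C7 is a member of a three-membered ring and carries H7 and the side chain. That chain runs from C7 through the methylene carbon C6 to the aldehyde carbon C4, which bears the oxygen. To the right of the arrow we have two molecules: `[CH2:6]=[C:7]1CC1`, with a double bond between C6 and C7, and `[CH2:4]=O`, in which C4 carries the former H7. Four changes are therefore drawn: C7-H7 breaks, C4-H7 forms, C4-C6 breaks, and C6-C7 rises to a double bond.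

The forecaster expected the products to lie clearly above the aldehyde. It pictured two strong bonds traded for a new double bond and a weak carbon-hydrogen bond in formaldehyde. The forecaster concluded that a step with that climb should have a late saddle point. It reasoned that C4-C6 would be substantially stretched there. It reasoned that H7 would already be pulled away from C7 and would stand between the two carbons. The forecaster inferred a figure for the barrier from the tight ring and the climb to the products.

Now we clear those expectations from the board and turn to the optimised structure. We take the departing hydrogen as our starting point. The calculation has C7-H7 at 1.10 Å at the reactant end of the path and then C7-H7 at 1.60 Å at the transition state. The forecast of 1.40 Å for C7-H7 was 0.20 Å too short.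

What about the carbon chain? Here we read C4-C6 at 1.51 Å at the reactant end of the path and then C4-C6 at 1.83 Å at the transition state. The forecast of 2.10 Å for C4-C6 was 0.27 Å too long.

The hydrogen also has a new partner to look at. For that contact we write down C4-H7 at 1.25 Å and then C4-H7 at 1.12 Å at the product end of the path.

Lengths alone leave us wanting a second measure of each bond. Bond orders are Wiberg bond orders in the IAO basis and charges are IAO charges, at B3LYP-D3(BJ)/def2-SVP. On the board we now write a bond order of 0.61 for C4-H7 at the transition state, a bond order of 0.23 for C7-H7 and a bond order of 0.58 for C4-C6. The link between the two carbons that end up doubly bonded comes in with a bond order of 1.23 for C6-C7.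

Which atoms carry the charge along the way? For the carbon losing the hydrogen we note -0.12 e on C7 at the reactant end of the path and then 0.09 e on C7 at the transition state. For the carbon receiving it we note 0.27 e on C4 at the reactant end of the path and then 0.16 e on C4 at the transition state.

How far has each bond travelled? C7-H7 stands at 76% of its change in bond order, and C4-H7 stands at 67% of its change in bond order. C4-C6 stands at 42% of its change in bond order. C7-H7 is further along than C4-C6 at the transition state.

And the three bonds as a group? The three forming and breaking bonds have made 62% of their change in bond order on average at the transition state. The blind forecast that the transition state would be late holds: the saddle point is late. The path runs in one stage.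

That leaves the energies for the bottom of the board. Unless something else is named, an energy here is an electronic energy at ωB97M-V/def2-TZVP on geometries from B3LYP-D3(BJ)/def2-SVP in the gas phase, and a barrier is counted from the minimum at the reactant end of the path. For the step as a whole, the calculation gives a 38.2 kcal/mol reaction energy in electronic energy between the minima at the two ends of the path at ωB97M-V/def2-TZVP//B3LYP-D3(BJ)/def2-SVP in the gas phase. Now the height of the pass itself. Keeping the structures of the saddle point and of the minima on both sides as B3LYP-D3(BJ)/def2-SVP gave them, the barrier in electronic energy above the minimum at the reactant end of the path in the gas phase is 84.2 kcal/mol at B3LYP-D3(BJ)/def2-SVP, 85.6 kcal/mol at M06-2X/def2-TZVP and 86.4 kcal/mol at ωB97M-V/def2-TZVP. The blind forecast of 82.0 kcal/mol for the barrier in electronic energy above the minimum at the reactant end of the path at ωB97M-V/def2-TZVP//B3LYP-D3(BJ)/def2-SVP in the gas phase was 4.4 kcal/mol too low.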